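Look at the reaction as drawn for one member of this series: `FC(F)[C:6]#[N+:2][CH2-:8].FC(F)(F)[C:7]#[N:1]>>FC(F)[C:6]1=[N:2][CH2:8][N:1]=[C:7]1C(F)(F)F`. You have to make two bonds here, C6-C7 and C8-N1. What has to break? No bond is drawn as breaking: C7-N1 and C6-N2 are drawn triple in the partners and double in the product. Who brings what? C6 and C8 are the two ends of the chain C6, N2, C8 in the one partner, and C7 and N1 are the two atoms of the triple bond in the other partner, `N#CC(F)(F)F`. Each end of the chain takes one atom of that triple bond, and a ring closes. Count the atoms in the ring of the drawn product, `FC(F)C1=NCN=C1C(F)(F)F`: there are five.

All five members share this scheme and this second partner. What varies is the group on C6, and here are the five molecules that carry it: the difluoromethyl group in `[CH2-][N+]#CC(F)F`, the 3-(trifluoromethyl)phenyl group in `[CH2-][N+]#Cc1cccc(C(F)(F)F)c1`, the 2-fluorophenyl group in `[CH2-][N+]#Cc1ccccc1F`, the methoxymethyl group in `[CH2-][N+]#CCOC` and the 4-(trifluoromethyl)phenyl group in `[CH2-][N+]#Cc1ccc(C(F)(F)F)cc1`.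

Now sort them. Ask which atom is bound to C6. In the difluoromethyl and methoxymethyl members that atom is a carbon of an open chain, and in the other three it is a carbon of a phenyl ring. Within those three, the place of the ring substituent separates them. In the 2-fluorophenyl member the fluorine sits on the ring carbon next to the one bound to C6, in the 3-(trifluoromethyl)phenyl member the trifluoromethyl group sits two ring bonds away from that carbon, and in the 4-(trifluoromethyl)phenyl member it sits opposite. Every one of these groups stands directly on a carbon of the new bond C6-C7, while N2 lies between C6 and C8.

Three questions are open. How high is the barrier in each member? Does the energy of the whole reaction change along with it? And what do the transition states look like from member to member?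

Before any energy, one convention: unless something else is named, an energy here is an electronic energy at ωB97M-V/def2-TZVP on geometries from B3LYP-D3(BJ)/def2-SVP in the gas phase and a barrier is counted from the complex of the two partners. How high, then, is the climb? In rising order of the barrier in electronic energy above the complex of the two partners at ωB97M-V/def2-TZVP//B3LYP-D3(BJ)/def2-SVP in the gas phase: the methoxymethyl member, 3.3 kcal/mol, and the 2-fluorophenyl member, 3.4 kcal/mol, and the 3-(trifluoromethyl)phenyl member, 3.8 kcal/mol, and the 4-(trifluoromethyl)phenyl member, 3.8 kcal/mol, about the same; the difluoromethyl member, 5.8 kcal/mol. Across the series the calculation finds a range of 2.5 kcal/mol between the lowest and the highest value of the barrier in electronic energy above the complex of the two partners at ωB97M-V/def2-TZVP//B3LYP-D3(BJ)/def2-SVP in the gas phase in the series.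

Take one other quantity at a time, and start with the energy of the whole step. In rising order of the reaction energy in electronic energy between the minima at the two ends of the path at ωB97M-V/def2-TZVP//B3LYP-D3(BJ)/def2-SVP in the gas phase: the 4-(trifluoromethyl)phenyl member, -68.0 kcal/mol, and the 3-(trifluoromethyl)phenyl member, -67.9 kcal/mol, and the methoxymethyl member, -67.8 kcal/mol, about the same; the difluoromethyl member, -66.6 kcal/mol, and the 2-fluorophenyl member, -66.2 kcal/mol, about the same. Read that list beside the barriers yourself.

Now turn to the top of the climb. One note on terms comes here: the charges are IAO charges and the bond orders are of Wiberg's kind, in the IAO basis, at B3LYP-D3(BJ)/def2-SVP. Where along the path does the saddle point stand? The transition state is early in all five members. How long are the two new bonds there? Take C6-C7, the bond with the varied group at one end: in rising order of the length of C6-C7 at the transition state: the difluoromethyl member, 2.19 Å, and the methoxymethyl member, 2.20 Å, about the same; the 2-fluorophenyl member, 2.24 Å, and the 3-(trifluoromethyl)phenyl member, 2.25 Å, and the 4-(trifluoromethyl)phenyl member, 2.25 Å, about the same. Now take C8-N1, on the other side of the ring: in rising order of the length of C8-N1 at the transition state: the 2-fluorophenyl member, 2.52 Å, and the 3-(trifluoromethyl)phenyl member, 2.55 Å, and the 4-(trifluoromethyl)phenyl member, 2.55 Å, and the difluoromethyl member, 2.55 Å, about the same; the methoxymethyl member, 2.67 Å.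

One more quantity remains, the charge on C8, the carbon that ends up bound to N1. The open-chain pair shows C8 with a charge of -0.14 e at the transition state of the difluoromethyl member and C8 with a charge of -0.17 e at the transition state of the methoxymethyl member. The phenyl trio shows C8 with a charge of -0.15 e at the transition state of the 3-(trifluoromethyl)phenyl member, C8 with a charge of -0.15 e at the transition state of the 2-fluorophenyl member and C8 with a charge of -0.16 e at the transition state of the 4-(trifluoromethyl)phenyl member.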